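A: Start from the drawing: `COC(=O)[C:4]1=[CH:1][C@@H:8]2C[C@@](C)(F)[C@H:7]1[O:5][C:9]2=O>>COC(=O)[C:4]1=[CH:7][C@](C)(F)C[CH:8]=[CH:1]1.O=[C:9]=[O:5]`. The forecaster thought that the bridged lactone should open and give up carbon dioxide.

B: Name the step, then read the drawing.

A: The step drawn here, read from left to right, is a retro-Diels-Alder loss of carbon dioxide from the bicyclic adduct of a 2-pyrone and an alkene. As drawn, C8-C9 and C7-O5 break. C8-C1 and C4-C7 rise to double bonds, and C1-C4 drops to a single bond. O5 and C9 end up in `O=[C:9]=[O:5]`, where O5-C9 rises to a double bond. What remains is `COC(=O)[C:4]1=[CH:7][C@](C)(F)C[CH:8]=[CH:1]1`, a six-membered ring diene. The ester group stays on C4.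

B: What would pull the step forward?

A: The forecaster reasoned that the release of a very stable small molecule should help. It reasoned that opening the bicyclic lactone should help too. It also thought that the diene left behind would be ordinary, so the pull should be moderate. It judged the height of the barrier from that moderate pull.

B: And the two breaking bonds, would they stretch alike?

A: The forecaster reasoned that they should differ. It thought that the carbon-oxygen bond should be the weaker of the two.

B: What stands next to C7?

A: C7 is joined to C4, and C4 carries the ester group and sits in the ring double bond. The forecaster mistakenly reasoned that electron deficiency or radical character at C7 would spread onto that ester; the ester sits on the middle carbon of the allyl unit, and the spread would be to C1 instead. From that premise, the forecaster expected C8-C9 to have less help and to stretch less than C7-O5.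

B: And the look of the transition state?

A: The forecaster pictured the bonds as stretched and the new double bonds as partly formed. It judged that the transition state should sit centrally along the path.

B: Now the calculation. How does the energy come out?

A: Barriers are counted from the minimum at the reactant end of the path; unless something else is named they are given in electronic energy, in the gas phase, at ωB97M-V/def2-TZVP//B3LYP-D3(BJ)/def2-SVP. The step comes out with a -6.4 kcal/mol reaction energy in electronic energy between the minima at the two ends of the path at ωB97M-V/def2-TZVP//B3LYP-D3(BJ)/def2-SVP in the gas phase. The climb comes out as a barrier of 39.3 kcal/mol in electronic energy above the minimum at the reactant end of the path at ωB97M-V/def2-TZVP//B3LYP-D3(BJ)/def2-SVP in the gas phase. The blind forecast of 30.0 kcal/mol for the barrier in electronic energy above the minimum at the reactant end of the path at ωB97M-V/def2-TZVP//B3LYP-D3(BJ)/def2-SVP in the gas phase lies 9.3 kcal/mol under the calculated value.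

B: What motion carries the molecule across the saddle point?

A: The optimised structure has a single imaginary frequency of 568i cm-1. C8-C9 makes up 72% of the stretching of the two breaking bonds in the imaginary mode, and C7-O5 makes up 28% of the stretching of the two breaking bonds in the imaginary mode.

B: Lengths, then. Start with the carbon-carbon bond.

A: The calculation gives C8-C9 measuring 1.53 Å at the reactant end of the path and C8-C9 measuring 1.86 Å at the transition state. The forecast of 1.95 Å for C8-C9 is 0.09 Å longer than the calculated value and counts as a hit.

B: The carbon-oxygen bond?

A: Here the computed path runs from C7-O5 measuring 1.44 Å at the reactant end of the path to C7-O5 measuring 2.10 Å at the transition state. The forecast of 2.15 Å for C7-O5 is 0.05 Å longer than the calculated value and counts as a hit.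

B: How far have the bonds come at that point?

A: By bond order is meant the Wiberg bond order in the IAO basis, by charge the IAO charge, at B3LYP-D3(BJ)/def2-SVP. The breaking bonds show a C8-C9 bond order of 0.52 at the transition state and a C7-O5 bond order of 0.31. C8-C9 has covered 44% of the way to its product bond order, and C7-O5 has covered 67% of the way to its product bond order.

B: And the bonds around them?

A: Around the ring the saddle point shows a C8-C1 bond order of 1.33, a C4-C7 bond order of 1.38 and a C1-C4 bond order of 1.36. The departing unit has an O5-C9 bond order of 1.53.

B: Where does that leave the whole path?

A: On average the two breaking bonds stand at 55% of their change in bond order, and along the path the bonds change in one stage. As for the look of the saddle point, the blind forecast that the transition state would be central holds: the transition state is central.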